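Three bonds are at stake in `Fc1ccc([C:7]#[CH:5])cc1.Cl[B:9](Cl)[Cl:3]>>Fc1ccc(/[C:7](=[CH:5]/[Cl:3])[B:9](Cl)Cl)cc1`: C7-B9 forms, C5-Cl3 forms and B9-Cl3 breaks. As drawn, from left to right, this step is a haloboration of an alkyne, boron and the halogen adding to one side over four centres. Read the drawing plainly. The alkyne `[CH:5]#[C:7]c1ccc(F)cc1` has the aryl ring on C7 and its hydrogen on C5. The boron partner `Cl[B:9](Cl)[Cl:3]` carries three chlorines. In the product Cl3 sits on C5 and boron sits on C7, with two chlorines left on boron.

I want to know what that move costs. How high is the barrier? Which number should a chemist write down, given that one saddle point can be quoted in several ways? Does it matter whether the count starts from the two molecules apart or from the pair once they have come together?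

Any figure needs a stated footing, and here unless something else is named, barriers are counted from the separated molecules and given in electronic energy, in the gas phase, at ωB97M-V/def2-TZVP//B3LYP-D3(BJ)/def2-SVP. The saddle point of this step comes out with a barrier of 19.5 kcal/mol above the separated molecules, in electronic energy at ωB97M-V/def2-TZVP//B3LYP-D3(BJ)/def2-SVP in the gas phase. That is the bare entry, with the vibrations left off the bill.

Now the vibrations come in, one layer at a time. Counting the zero-point energy brings a barrier of 19.8 kcal/mol above the separated molecules, in electronic energy with zero-point energy at ωB97M-V/def2-TZVP//B3LYP-D3(BJ)/def2-SVP in the gas phase. Enthalpy is the next layer, with a barrier of 19.5 kcal/mol above the separated molecules, in enthalpy at ωB97M-V/def2-TZVP//B3LYP-D3(BJ)/def2-SVP in the gas phase. Free energy comes after that, and here the calculation places the saddle point at a barrier of 31.3 kcal/mol above the separated molecules, in free energy (harmonic, 1 atm) at ωB97M-V/def2-TZVP//B3LYP-D3(BJ)/def2-SVP in the gas phase.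

One choice sits inside that entry: how the soft vibrations are handled. The treatment after Grimme gives each vibration an entropy between that of a harmonic oscillator and that of a free rotor, and the softer the vibration, the closer to the rotor, while zero-point energy and enthalpy stay harmonic. With that treatment the saddle point stands at a barrier of 32.2 kcal/mol above the separated molecules, in free energy (low modes after Grimme, 1 atm) at ωB97M-V/def2-TZVP//B3LYP-D3(BJ)/def2-SVP in the gas phase.

The last choice is the standard state. A chemist who thinks in concentrations will reach for a barrier of 29.4 kcal/mol above the separated molecules, in free energy (harmonic, 1 M) at ωB97M-V/def2-TZVP//B3LYP-D3(BJ)/def2-SVP in the gas phase. The same standard state with the soft-vibration treatment gives a barrier of 30.3 kcal/mol above the separated molecules, in free energy (low modes after Grimme, 1 M) at ωB97M-V/def2-TZVP//B3LYP-D3(BJ)/def2-SVP in the gas phase.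

Now the other question, where the count starts. The two partners can settle into a complex at the reactant end of the path, and that minimum is a zero of its own. Counted from it, the saddle point has a barrier of 23.8 kcal/mol above the complex of the two partners, in electronic energy at ωB97M-V/def2-TZVP//B3LYP-D3(BJ)/def2-SVP in the gas phase. The free-energy count from that complex gives a barrier of 27.3 kcal/mol above the complex of the two partners, in free energy (harmonic, 1 M) at ωB97M-V/def2-TZVP//B3LYP-D3(BJ)/def2-SVP in the gas phase.

Where does the step lead, once `Fc1ccc(/C(=C/Cl)B(Cl)Cl)cc1` has formed? The step shows a -11.2 kcal/mol reaction energy between the minima at the two ends of the path, in electronic energy at B3LYP-D3(BJ)/def2-SVP in the gas phase. The path shows a -10.3 kcal/mol reaction energy between the minima at the two ends of the path, in electronic energy at ωB97M-V/def2-TZVP//B3LYP-D3(BJ)/def2-SVP in the gas phase.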